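At the reactant end of the path, before any bond has started to change, there is one molecule, `CC(C)(C)c1ccc(-[c:6]2[n:2][s:1][c:7](=O)[o:8]2)s1`. Its five-membered ring runs from S1 to N2, to C6, to O8, to C7 and back to S1.

What does the path make of this molecule? The reaction as drawn is `CC(C)(C)c1ccc(-[c:6]2[n:2][s:1][c:7](=O)[o:8]2)s1>>CC(C)(C)c1ccc([C:6]#[N+:2][S-:1])s1.O=[C:7]=[O:8]`.

The step drawn here, read from left to right, is a loss of carbon dioxide from a 1,3,4-oxathiazol-2-one to a nitrile sulfide.

What sits on the reacting atoms in the reactant? C6 stands between N2 and O8, and its one substituent is a thiophene ring. The thiophene carbon bonded to C6 is also bonded to the thiophene sulfur. The other carbon beside that sulfur bears a tert-butyl group. C7 stands between S1 and O8, and its one substituent is an exocyclic oxygen, drawn as a carbonyl group. N2, S1 and O8 carry no group, and no hydrogen stands on any atom of this ring.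

Which bonds break? Two bonds of the ring break: C6-O8 and S1-C7. With both gone, the ring is divided into two fragments. One fragment holds C6, N2 and S1, with the thiophene still on C6. The other holds C7, O8 and the exocyclic oxygen. No bond forms between atoms that were apart in the reactant.

What becomes of the ring bonds that remain? C7-O8 rises to a double bond, and C7 then stands between two doubly bonded oxygens in the small product. C6-N2 is a ring bond in the reactant and is drawn as a triple bond in the nitrile sulfide. In that product N2 carries a formal positive charge and S1 a formal negative charge. S1 is terminal there, bonded to N2 alone, and O8 is bonded to C7 alone.

What is drawn alike on both sides? N2 remains bonded to S1, C6 remains bonded to the thiophene, and the thiophene with its tert-butyl group appears unchanged in the organic product.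

How far have the two breaking bonds come at the saddle point, and where does this step stand among its like?

At B3LYP-D3(BJ)/def2-SVP in the gas phase: electronic energies, counted from the minimum at the reactant end of the path; a bond's progress is the share made of its change in Wiberg bond order between the path's two ends.

33.5 kcal/mol is the barrier, +7.8 kcal/mol the reaction energy.

The saddle point has C6-O8 at 2.05 Å (bond order 0.27) and S1-C7 at 2.18 Å (bond order 0.53).

The 144 steps of its class, computed alike, have a median of 62% for how far the two breaking bonds have come at the saddle point, and eight of ten lie between 61% and 62%; here it is 61% on the mean: this step lies at the lower edge of that span, within a point of its end.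

Cut in two at their median reaction energy, +8.4 kcal/mol, these steps stand so: the less uphill half has its saddle points at a median of 62%, the other half at 62%: within a point of each other: in this class the two halves do not part; this step is of the less uphill half.

Three classes computed alike, in the order of their median reaction energies, each with that median and with the median of how far the bonds have come at its saddle points: an allylboration of an aldehyde, 88 steps: -35.9 kcal/mol, 38%; a 1,3-dipolar cycloaddition of a nitrone to an alkene, 397 steps: -20.2 kcal/mol, 39%; this step's class, 144 steps: +8.4 kcal/mol, 62%.

Over the steps of this step's class the bond in C6-O8's place is the further along at the saddle point in 100 of every 100, the one in S1-C7's place in 0; in 0 the two are level or no call can be made; in this step C6-O8 is the further along.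

In this step's class the bonds have come within one point of the class's median in eight of ten or more of the steps: so much to allow for on a next step of the class. With the geometries unchanged, a better level, ωB97M-V/def2-TZVP, gives this step a barrier of 41.4 kcal/mol and a reaction energy of +17.6 kcal/mol. At ωB97M-V/def2-TZVP the median reaction energy for this step's class would be about +17 kcal/mol in place of +8.4 kcal/mol.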